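Student: When `OC1=CCNC=N1` closes to `OC1=NC2NCC12`, what does the molecule go through on the way, and how high is the climb?

Tutor: Let us start at the reactant end of the path, with every bond still as drawn. With labels the reactant is `O[C:5]1=[CH:4]CN[CH:1]=[N:9]1`. It is a ring of six atoms. C5 carries the hydroxyl group and is double-bonded to C4. On its other side C5 is single-bonded to N9, and N9 is double-bonded to C1. C1 is joined to the ring nitrogen that bears a hydrogen, that nitrogen to a methylene group, and the methylene group to C4. C1 and C4 have no bond between them here.

Now look at the product, `O[C:5]1=[N:9][CH:1]2NC[CH:4]21`. C1 and C4 are bonded, so the six-membered ring is divided into two fused rings. One of them holds C1, N9, C5 and C4; the other holds C1, the ring nitrogen, the methylene carbon and C4. The whole change is `O[C:5]1=[CH:4]CN[CH:1]=[N:9]1>>O[C:5]1=[N:9][CH:1]2NC[CH:4]21`.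

Four bonds take part. C1-C4 forms. C5-C4 drops to a single bond. C5-N9 rises to a double bond. C1-N9 drops to a single bond. The reacting atoms form a ring of four atoms at the transition state, the same four that make up one ring of the product.

That leaves us with questions to carry along the path. How long is C1-C4 at the top of the climb, and how much of a bond is it there? Where in the stretch of bond changes does the transition state lie? Do the four bonds change in one go? And how high is the barrier?

Two conventions are needed at this point. On the bonds, by bond order is meant the Wiberg bond order in the IAO basis. On the energies, barriers are counted from the minimum at the reactant end of the path; unless something else is named they are given in electronic energy, in the gas phase, at B3LYP-D3(BJ)/def2-SVP.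

Take the question of sequence to begin with: along the path the bonds change in one stage.

Next we go to the saddle point and look across the ring at the distance between C1 and C4. There, 38% into the stretch of the path in which the bonds change, the electronic energy at B3LYP-D3(BJ)/def2-SVP in the gas phase stands at 64.4 kcal/mol above the minimum at the reactant end of the path; C1-C4 is 2.06 Å long (bond order 0.50). As to its place on the path, judged by how far the bond changes have come, the transition state is central.

The energy at that point is the barrier of the step, and the calculation gives a 64.4 kcal/mol barrier in electronic energy above the minimum at the reactant end of the path at B3LYP-D3(BJ)/def2-SVP in the gas phase. A single-point energy on the same geometries yields a 60.3 kcal/mol barrier in electronic energy above the minimum at the reactant end of the path at ωB97M-V/def2-TZVP//B3LYP-D3(BJ)/def2-SVP in the gas phase.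

Student: And beyond the top, what is there to watch?

Tutor: Keep your eye on the same pair of carbon atoms and move on toward the product end, where the four-membered ring is closing. At a point close to the end of the stretch, 92% into the stretch of the path in which the bonds change, the electronic energy at B3LYP-D3(BJ)/def2-SVP in the gas phase stands at 51.9 kcal/mol above the minimum at the reactant end of the path; C1-C4 is 1.68 Å long (bond order 0.89).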